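The 4-(methoxycarbonyl)phenyl member: `COC(=O)c1ccc([C@@H:7]2[CH2:6][C:2](C(F)(F)F)=[N:3]2)cc1>>COC(=O)c1ccc(/[CH:7]=[N:3]/[C:2](C(F)(F)F)=[CH2:6])cc1`. The propanoyl member: `CCC(=O)[C@H:7]1[CH2:6][C:2](C(F)(F)F)=[N:3]1>>CCC(=O)/[CH:7]=[N:3]/[C:2](C(F)(F)F)=[CH2:6]`. Each of the two reactions drawn here, read from left to right, is a four-electron ring opening of a 1-azetine.

Both reactions start from the same core, a ring of carbon atoms and a single nitrogen. Around that ring the atoms run C2, N3, C7, C6 and back to C2. C2 and N3 are joined by the double bond of the ring, C2 bears the trifluoromethyl group, C6 is a methylene carbon, and C7 carries one hydrogen and one other group. The change as drawn is the same in both members. C6-C7 breaks, and this is the one bond drawn as breaking; no new bond forms between atoms that were apart. N3-C7 rises to a double bond, C6-C2 rises to a double bond, and C2-N3 drops to a single bond. The one group that differs is the group on C7, an atom of the bond that breaks. In the 4-(methoxycarbonyl)phenyl member, C7 is bonded directly to a carbon of a benzene ring, and the methyl ester stands opposite that carbon on the benzene ring. In the propanoyl member, C7 is bonded directly to a ketone carbonyl carbon, which bears an ethyl group. Each product is an open chain: a methylene end C6, double-bonded to C2, which keeps the trifluoromethyl group; then N3, double-bonded to C7, which keeps its hydrogen and its group from the reactant.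

The two barriers have the same kind of zero: the reactant at its lowest located minimum; all barriers here are electronic energies in the gas phase; two barriers that lie 1.0 kcal/mol or less apart count as too close to call; one set of geometries, from B3LYP-D3(BJ)/def2-SVP, serves both levels. The 4-(methoxycarbonyl)phenyl member comes to a barrier of 26.2 kcal/mol at B3LYP-D3(BJ)/def2-SVP, the propanoyl member to one of 31.7 kcal/mol; between the two lies a gap of 5.5 kcal/mol, the 4-(methoxycarbonyl)phenyl member being the lower. The 4-(methoxycarbonyl)phenyl member's barrier stands at 25.2 kcal/mol and the propanoyl member's at 30.6 kcal/mol at B3LYP-D3(BJ)/def2-TZVP: the two lie 5.4 kcal/mol apart, and the 4-(methoxycarbonyl)phenyl member has the lower barrier. Going from B3LYP-D3(BJ)/def2-SVP to B3LYP-D3(BJ)/def2-TZVP, the barrier of the 4-(methoxycarbonyl)phenyl member moves by -1.0 kcal/mol, that of the propanoyl member by -1.1 kcal/mol: the gap (the propanoyl member's barrier less the 4-(methoxycarbonyl)phenyl member's) goes from +5.5 kcal/mol to +5.4 kcal/mol and so moves by 0.1 kcal/mol. Across 399 counted pairs of 336 reactions in this class, a gap moves by 0.3 kcal/mol in the median where a barrier moves by 1.3 kcal/mol (sizes alone), and by 1.0 kcal/mol or less in eight pairs of ten; taken over the 266 pairs whose gap is called at B3LYP-D3(BJ)/def2-SVP: the same order at B3LYP-D3(BJ)/def2-TZVP in 243, the other order in none, too close to call in 23; this pair is one of those counted. As for a further pair of this class, the gap at B3LYP-D3(BJ)/def2-SVP carries over to B3LYP-D3(BJ)/def2-TZVP as it is, within 1.0 kcal/mol in eight cases of ten; against a gap's 0.3 kcal/mol, a barrier's own median move is 1.3 kcal/mol: twice as much or more; how true either level is lies outside these numbers. With 0.1 kcal/mol, the move of this pair's gap lies within the allowance of 1.0 kcal/mol; and the order stands: the lower barrier is the 4-(methoxycarbonyl)phenyl member's at B3LYP-D3(BJ)/def2-SVP and at B3LYP-D3(BJ)/def2-TZVP.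

How often such an estimate holds was counted on some computed cases of the class; for further cases it may hold less often.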